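`CC[C@:2](C(OC)OC)([C:7](=[O:3])[O-:9])[N+:1](=O)[O-:6]`

A: Start at C2. It carries an ethyl group, a dimethoxymethyl group, the nitro nitrogen N1 and the carboxylate carbon C7, and it bears no hydrogen. The carboxylate has its formal minus charge on O9. N1 has a formal plus charge, and O6 beside it has a formal minus charge.

B: And the step as drawn?

A: The drawn reaction runs `CC[C@:2](C(OC)OC)([C:7](=[O:3])[O-:9])[N+:1](=O)[O-:6]>>CC/[C:2](C(OC)OC)=[N+:1](\[O-])[O-:6].[C:7](=[O:3])=[O:9]`. As drawn, from left to right, this step is a loss of carbon dioxide from a nitroacetate anion.

B: Which bonds change in the drawing?

A: C7-C2 breaks and carbon dioxide leaves. O9-C7 rises to a double bond, and C2-N1 rises to a double bond as well, while the double bond from N1 to the unlabelled nitro oxygen drops to a single bond.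

B: What would one expect from those structures, with no calculation at hand?

A: The forecaster reasoned that the nitro group would take up the electron pair left on C2. It reasoned that the charge should come to rest on the two nitro oxygens. The forecaster expected the transition state to keep carbanion character at C2 while that charge was still spreading. It thought the carboxylate would have to give up part of its solvation on the way to the saddle point.

B: And the overall energy of the step?

A: The forecaster expected the step to release energy. It reasoned that a stable carbon dioxide and a delocalized anion would outweigh the lost bond.

B: Now the calculation. From where does it count?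

A: Unless something else is named, an energy here is an electronic energy at ωB97M-V/def2-TZVP on geometries from B3LYP-D3(BJ)/ma-def2-SVP (with p functions on hydrogen) in a conductor-like polarizable continuum model of water and a barrier is counted from the reactant at its lowest located minimum; the geometries were optimised in that medium too.

B: How high is the saddle point?

A: The climb comes out as a barrier of 15.3 kcal/mol at ωB97M-V/def2-TZVP//B3LYP-D3(BJ)/ma-def2-SVP (with p functions on hydrogen) in a conductor-like polarizable continuum model of water, in electronic energy, above the reactant at its lowest located minimum. As to that height, the blind forecast of 23.0 kcal/mol for the barrier in electronic energy above the reactant at its lowest located minimum at ωB97M-V/def2-TZVP//B3LYP-D3(BJ)/ma-def2-SVP (with p functions on hydrogen) in a conductor-like polarizable continuum model of water proved 7.7 kcal/mol too high.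

B: That is the bare electronic energy. What comes next?

A: With zero-point energy the step shows a barrier of 13.9 kcal/mol at ωB97M-V/def2-TZVP//B3LYP-D3(BJ)/ma-def2-SVP (with p functions on hydrogen) in a conductor-like polarizable continuum model of water, in electronic energy with zero-point energy, above the reactant at its lowest located minimum. Enthalpy brings a barrier of 13.9 kcal/mol at ωB97M-V/def2-TZVP//B3LYP-D3(BJ)/ma-def2-SVP (with p functions on hydrogen) in a conductor-like polarizable continuum model of water, in enthalpy, above the reactant at its lowest located minimum.

B: What exactly is the free energy of activation?

A: It is the price of carrying the reactant up to the saddle point at fixed temperature and pressure, the quantity that enters a rate.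

B: How high is it, treated harmonically?

A: The harmonic treatment gives a barrier of 14.1 kcal/mol at ωB97M-V/def2-TZVP//B3LYP-D3(BJ)/ma-def2-SVP (with p functions on hydrogen) in a conductor-like polarizable continuum model of water, in free energy (harmonic, 1 atm), above the reactant at its lowest located minimum.

B: And the low modes?

A: Grimme's treatment of them gives a barrier of 13.8 kcal/mol at ωB97M-V/def2-TZVP//B3LYP-D3(BJ)/ma-def2-SVP (with p functions on hydrogen) in a conductor-like polarizable continuum model of water, in free energy (low modes after Grimme, 1 atm), above the reactant at its lowest located minimum.

B: What of the standard state?

A: The harmonic treatment at the other standard state gives a barrier of 14.1 kcal/mol at ωB97M-V/def2-TZVP//B3LYP-D3(BJ)/ma-def2-SVP (with p functions on hydrogen) in a conductor-like polarizable continuum model of water, in free energy (harmonic, 1 M), above the reactant at its lowest located minimum. Grimme's treatment there gives a barrier of 13.8 kcal/mol at ωB97M-V/def2-TZVP//B3LYP-D3(BJ)/ma-def2-SVP (with p functions on hydrogen) in a conductor-like polarizable continuum model of water, in free energy (low modes after Grimme, 1 M), above the reactant at its lowest located minimum.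

B: Where does the step lead?

A: The path shows a 4.0 kcal/mol reaction energy at B3LYP-D3(BJ)/ma-def2-SVP (with p functions on hydrogen) in a conductor-like polarizable continuum model of water, in electronic energy, between the minima at the two ends of the path. The path also has a 6.3 kcal/mol reaction energy at ωB97M-V/def2-TZVP//B3LYP-D3(BJ)/ma-def2-SVP (with p functions on hydrogen) in a conductor-like polarizable continuum model of water, in electronic energy, between the minima at the two ends of the path. The separate molecules show a 10.9 kcal/mol reaction energy at ωB97M-V/def2-TZVP//B3LYP-D3(BJ)/ma-def2-SVP (with p functions on hydrogen) in a conductor-like polarizable continuum model of water, in electronic energy, between the separate, relaxed molecules of the two sides. The blind forecast of -12.0 kcal/mol for the reaction energy in electronic energy between the separate, relaxed molecules of the two sides at ωB97M-V/def2-TZVP//B3LYP-D3(BJ)/ma-def2-SVP (with p functions on hydrogen) in a conductor-like polarizable continuum model of water proved 22.9 kcal/mol too low.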